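The forecaster had the drawing in front of it and not much else: the two structures, the bonds that change, the level of theory and the medium. It had no energy, no length and no charge from the calculation.

The step as drawn runs `COCc1ccccc1-[n:5]1[n:7][n:3][c:9](C)[n:1]1>>COCc1ccccc1[N-:5][N+:1]#[C:9]C.[N:7]#[N:3]`. The step drawn here, read from left to right, is a loss of dinitrogen from a 2,5-disubstituted tetrazole to a nitrile imine.

Read the left side first. The ring has five atoms: N5, N7, N3, C9 and N1, in that order, with N1 closing back onto N5. N5 carries the aryl group, a benzene ring with a methoxymethyl group on the neighbouring ring carbon. C9 carries a methyl group. On the right side the ring is gone. N7 and N3 have left as a separate molecule, `[N:7]#[N:3]`. What remains is the open chain `C[C:9]#[N+:1][N-:5]c1ccccc1COC`, with the aryl group still on N5, a formal minus charge on N5, a formal plus charge on N1 and a triple bond drawn between N1 and C9. Two bonds of the ring must break for that: C9-N3 and N5-N7. No atoms that were apart get joined. N7 and N3 were neighbours in the ring and stay neighbours, and N1 and C9 stay neighbours as well.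

A chemist looking at that drawing has three questions: how high the barrier is, how long the two breaking bonds are at the transition state, and where that transition state sits between the two ends.

The forecaster reasoned that opening this ring would be costly. It expected the step to use up the stabilisation of the ring. It thought two strong bonds would weaken at once, ahead of the triple bond of dinitrogen and the cumulated bonds of the dipole. The forecaster judged that the gain from dinitrogen would pay this back only partly at the transition state. It concluded that this cost would set the barrier.

The forecaster reasoned that N5-N7 would be the intrinsically weaker bond. It argued that cleaving N5-N7 would develop the charge-separated dipole. It expected that bond to be the more advanced of the two, with C9-N3 lagging.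

The forecaster reasoned that the step would be roughly thermoneutral to endothermic in electronic terms. It concluded that the transition state should resemble the products and be late.

Now to the calculation. Unless something else is named, an energy here is a free energy (low modes after Grimme, 1 M) at PBE0-D3(BJ)/def2-TZVP on geometries from B3LYP-D3(BJ)/def2-SVP in the gas phase, and a barrier is counted from the minimum at the reactant end of the path.

The climb from the tetrazole comes out as a barrier of 39.2 kcal/mol in free energy (low modes after Grimme, 1 M) above the minimum at the reactant end of the path at PBE0-D3(BJ)/def2-TZVP//B3LYP-D3(BJ)/def2-SVP in the gas phase. The blind forecast of 39.0 kcal/mol for the barrier in free energy (low modes after Grimme, 1 M) above the minimum at the reactant end of the path at PBE0-D3(BJ)/def2-TZVP//B3LYP-D3(BJ)/def2-SVP in the gas phase lies 0.2 kcal/mol under the calculated value and counts as a hit. The other end of the path, dinitrogen and the open chain, comes with a 15.2 kcal/mol reaction energy in free energy (low modes after Grimme, 1 M) between the minima at the two ends of the path at PBE0-D3(BJ)/def2-TZVP//B3LYP-D3(BJ)/def2-SVP in the gas phase.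

Next come the two bonds that break. The ring has C9-N3 measuring 1.36 Å at the reactant end of the path and N5-N7 measuring 1.33 Å. The optimised transition state has C9-N3 measuring 1.76 Å at the transition state. The forecast of 2.05 Å for C9-N3 is 0.29 Å longer than the calculated value. The bond to the aryl-bearing nitrogen shows N5-N7 measuring 2.21 Å. The forecast of 1.92 Å for N5-N7 is 0.29 Å shorter than the calculated value.

Two further measures help, bond orders and charges: charges are IAO charges and bond orders are Wiberg bond orders in the IAO basis, at B3LYP-D3(BJ)/def2-SVP. The two breaking bonds stand with C9-N3 with a bond order of 0.55 at the transition state and N5-N7 with a bond order of 0.30. The pairs of atoms that stay joined carry C9-N1 with a bond order of 1.89 and N7-N3 with a bond order of 2.50. The aryl-bearing N5 has a charge of 0.15 e on N5 at the reactant end of the path, set beside a charge of -0.19 e on N5 at the transition state. N3, the ring nitrogen joined to C9, has a charge of -0.21 e on N3 at the reactant end of the path, set beside a charge of -0.05 e on N3 at the transition state.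

How the bonds move along the way comes next. Along the path the bonds change in one stage. Along the path N5-N7 changes before C9-N3. The calculation reports a synchronicity of 0.87 at the transition state. C9-N3 stands at 59% of its change in bond order at the transition state, and N5-N7 stands at 76% of its change in bond order. The two breaking bonds have made 67% of their change in bond order on average. The blind forecast that the transition state would be late holds: the transition state is late. For steps of this kind the more reliable ωB97M-V/def2-TZVP puts the reaction energy about 5 kcal/mol lower than PBE0-D3(BJ)/def2-TZVP does, which would make it about +10 kcal/mol in free energy for this step.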